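Notes to self, so I can rebuild this one from the drawing alone. Start at the reactant end of the path, where no bond has started to change and the chain is still open: `[OH+]=C([CH:5]=[CH2:1])[C:7](F)=[CH2:6]>>OC1=[C:7](F)[CH2:6][CH2:1][CH+:5]1`. As drawn, from left to right, this step is a Nazarov cyclisation.

The reactant is a protonated divinyl ketone. Its central carbon has no label. It carries the oxygen through a double bond, and that oxygen has one hydrogen and the formal positive charge. Two arms leave the central carbon. One arm is C5 and C1: C5 has one hydrogen and is joined to the central carbon, and C1 is a methylene end, double-bonded to C5. The other arm is C7 and C6: C7 carries a fluorine and is joined to the central carbon, and C6 is a second methylene end, double-bonded to C7. As drawn, the arms differ in one thing: a fluorine on C7 where C5 has a hydrogen. Neither methylene end has a substituent.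

Now the bonds. The two methylene ends meet: C1-C6 forms, and it is the one new bond of the step. Nothing breaks outright. C1-C5 drops to a single bond, and C7-C6 drops to a single bond.

Then the product, walking round the ring: from the central carbon to C7, C6, C1, C5 and back to the central carbon, so the ring has five atoms. C6 and C1 are now two methylene groups side by side. The central carbon keeps its oxygen, now drawn as a hydroxyl group, and it is drawn with a double bond to C7, which still carries the fluorine. The formal positive charge has moved off the oxygen and is drawn on C5, which keeps its one hydrogen and stands next to the central carbon. So the fluorine and the hydroxyl group sit at the two ends of the ring double bond, and the charged carbon is joined directly to the carbon with the hydroxyl group.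

How far has C1-C6 come at the saddle point?

Counted from the minimum at the reactant end of the path, the energies are electronic, at B3LYP-D3(BJ)/def2-SVP in the gas phase; how far a bond has come is measured by the share made of its change in Wiberg bond order from end to end of the path. 17.9 kcal/mol is the barrier, -11.5 kcal/mol the reaction energy. At the saddle point C1-C6 measures 2.19 Å (bond order 0.40). There the forming bond has come 38% of its way; in its class, 34 steps computed alike, the median is 45% and eight of ten lie between 36% and 51%: this step lies inside that span. Halved at the median of their reaction energies, -2.8 kcal/mol, these steps show a median of 38% at the saddle points of the half with the lower reaction energies and of 48% in the other half: in this class the bonds have come less far at the saddle points of the steps with the lower reaction energies; this step is of the half with the lower reaction energies. Its class beside two others computed alike, in the order of their median reaction energies; each gives that median and the median of how far the bonds have come at the saddle points: a retro-Diels-Alder loss of dinitrogen from a 3,6-dihydropyridazine to a diene, 274 steps: -31.5 kcal/mol, 38%; a ring closure of an alpha-diazoimine to a 1,2,3-triazole, 54 steps: -22.4 kcal/mol, 20%; this step's class, 34 steps: -2.8 kcal/mol, 45%.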